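Two bonds have to be made in `C=C/[CH:8]=[N+:9](/C)[O-:3].C1COC([C:7]#[N:6])O1>>C=C[C@@H:8]1[N:9](C)[O:3][C:7](C2OCCO2)=[N:6]1`: C8-N6 and O3-C7. Nothing is cut outright, but C8-N9 drops to a single bond and N6-C7 drops to a double bond. C8 carries the vinyl group and N9 the methyl group, and both groups stay where they are. The ring with two oxygens stays attached to C7. The new five-membered ring in the product holds C8, N9, O3, C7 and N6.

The step drawn here, read from left to right, is a 1,3-dipolar cycloaddition of a nitrone to a nitrile.

A chemist planning around this step asks how high the barrier is. Which number should stand for it, when one saddle point can be quoted in several ways? And how far apart do those numbers lie?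

Energies are given in electronic energy at ωB97M-V/def2-TZVP//B3LYP-D3(BJ)/def2-SVP in the gas phase, unless something else is named, and a barrier is counted from the separated molecules. The climb to the saddle point comes out as an 11.8 kcal/mol barrier in electronic energy above the separated molecules at ωB97M-V/def2-TZVP//B3LYP-D3(BJ)/def2-SVP in the gas phase. That is the figure to start from, and each kind of energy from here on is a new reading of the same saddle point.

Vibration is the next thing to switch on. The zero-point correction brings us to a 13.1 kcal/mol barrier in electronic energy with zero-point energy above the separated molecules at ωB97M-V/def2-TZVP//B3LYP-D3(BJ)/def2-SVP in the gas phase. The enthalpy of activation is the heat taken up at constant pressure in going from the separated molecules to the saddle point. For this step the calculation has a 12.5 kcal/mol barrier in enthalpy above the separated molecules at ωB97M-V/def2-TZVP//B3LYP-D3(BJ)/def2-SVP in the gas phase.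

Free energy is the next stop, the kind a synthetic chemist plans with. The plain treatment comes to a 26.0 kcal/mol barrier in free energy (harmonic, 1 atm) above the separated molecules at ωB97M-V/def2-TZVP//B3LYP-D3(BJ)/def2-SVP in the gas phase. The low modes get their own handling in the next figure, a 26.8 kcal/mol barrier in free energy (low modes after Grimme, 1 atm) above the separated molecules at ωB97M-V/def2-TZVP//B3LYP-D3(BJ)/def2-SVP in the gas phase.

The standard state is the last setting to change. On the harmonic side, the saddle point now stands at a 24.1 kcal/mol barrier in free energy (harmonic, 1 M) above the separated molecules at ωB97M-V/def2-TZVP//B3LYP-D3(BJ)/def2-SVP in the gas phase. With the low modes handled as before, the climb comes out as a 24.9 kcal/mol barrier in free energy (low modes after Grimme, 1 M) above the separated molecules at ωB97M-V/def2-TZVP//B3LYP-D3(BJ)/def2-SVP in the gas phase.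

Past the saddle point, the path runs on to the product `C=C[C@H]1N=C(C2OCCO2)ON1C`.

The step has a -11.5 kcal/mol reaction energy in electronic energy between the minima at the two ends of the path at B3LYP-D3(BJ)/def2-SVP in the gas phase.

The step shows a -17.1 kcal/mol reaction energy in electronic energy between the minima at the two ends of the path at ωB97M-V/def2-TZVP//B3LYP-D3(BJ)/def2-SVP in the gas phase.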